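Which bonds change in `CC(C)C[C:6](/[CH:4]=[N:8]/C)=[CH:7]/[O:1][C:2](C)=O>>CC(C)C/[C:6](=[CH:4]/[N:8](C)[C:2](C)=O)[CH:7]=[O:1]`, and what can be said of its barrier?

The bond to be made is N8-C2, and the bond to be broken is O1-C2. As drawn, from left to right, this step is a 1,5-shift of an acyl group from oxygen to nitrogen. The reactant is an open chain that holds an acetyl group as an enol ester: C2 carries a methyl group and a doubly bonded oxygen, and O1 links it to C7. C7 bears one hydrogen and is doubly bonded to C6. C6 carries an isobutyl group and is also bonded to C4. C4 bears one hydrogen and is doubly bonded to N8, an imine nitrogen with a methyl group on it. The acetyl carbon C2 passes from O1 to N8. N8-C4 drops to a single bond, and C4-C6 rises to a double bond. C6-C7 drops to a single bond, and C7-O1 rises to a double bond. The product is an amide at N8, whose three partners are C2, C4 and its methyl group, and an aldehyde at C7, where O1 is the carbonyl oxygen.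

A solvent model enters by single points alone, on the geometries optimised in the gas phase; as its zero a barrier has the reactant at its lowest located minimum; all barriers rest on electronic energies from B3LYP-D3(BJ)/def2-SVP. In the gas phase this step's barrier is 13.4 kcal/mol; in a conductor-like polarizable continuum model of toluene it is 12.0 kcal/mol: a change of -1.4 kcal/mol. With 155 steps of this class counted, this change of medium moves the barrier by -0.9 kcal/mol in the median; -1.5 kcal/mol to -0.2 kcal/mol covers eight of ten steps; this step is one of the counted; it lies within that span. With a further step of the class in view, the barrier in the gas phase less 0.9 kcal/mol serves as the estimate of the one in the conductor-like model of toluene; that estimate has a margin of 0.7 kcal/mol (so far does the span reach from its median); the margin is as wide as the shift scatters in the class and says nothing of a model's accuracy; more than half of the median shift is margin here (0.7 kcal/mol of 0.9 kcal/mol): the direction carries to a further step, the size much less so. For the step at hand, 13.4 kcal/mol less 0.9 kcal/mol gives 12.5 kcal/mol; in the conductor-like model of toluene the calculation finds 12.0 kcal/mol; the two lie 0.5 kcal/mol apart, inside the margin; had nothing been taken off, 1.4 kcal/mol would lie between the two.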